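Groups straight off the drawing: `COC(=O)[C:3](=[CH2:4])/[CH:9]=[CH:7]/COC/[CH:6]=[CH:2]/Cl>>COC(=O)[C:3]1=[CH:9][C@H:7]2COC[C@@H:6]2[C@@H:2](Cl)[CH2:4]1`. As drawn, from left to right, this step is an intramolecular Diels-Alder reaction.

The reactant is one open chain. C3 carries the methyl ester group and has two other neighbours: the methylene end C4, joined by a double bond, and C9, joined by a single bond. C9 bears a hydrogen and is doubly bonded to C7. The diene therefore runs over C4, C3, C9 and C7, with the ester group on an inner carbon of it and two plain hydrogens on the end carbon C4. The other diene end, C7, bears a hydrogen and the tether: a methylene, the ether oxygen, a second methylene. That tether ends at C6. C6 bears a hydrogen and is doubly bonded to C2, and C2 bears a hydrogen and the chlorine. The reacting alkene thus has the tether on one carbon and the halogen on the other.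

Two bonds form: C4-C2 and C7-C6. The remaining changes are all changes of order. C3-C9 rises to a double bond, while C4-C3, C9-C7 and C2-C6 each drop to a single bond.

The product has two new rings sharing C7-C6: a six-membered carbon ring through C3, C9, C7, C6, C2 and C4, and a five-membered ring holding the ether oxygen. The ester group now stands on the ring double bond at C3, the chlorine stands on C2 next to the ring methylene C4, and C7, C6 and C2 are drawn as stereocentres.

Barriers from the reactant at its lowest located minimum, in electronic energy, in the gas phase, on geometries optimised at B3LYP-D3(BJ)/def2-SVP. At B3LYP-D3(BJ)/def2-SVP this step's barrier is 22.3 kcal/mol, at ωB97M-V/def2-TZVP 27.5 kcal/mol: a move by +5.2 kcal/mol. Among the 329 steps of its class computed alike the median move is +5.0 kcal/mol; between +4.1 kcal/mol and +6.1 kcal/mol lie eight of ten: this step lies inside that span. What to allow for on a next step of this class computed alike: 1.1 kcal/mol around the barrier at B3LYP-D3(BJ)/def2-SVP with the class's median added, as in eight of ten or more of these steps. This step's own sum, 27.3 kcal/mol, misses its barrier at ωB97M-V/def2-TZVP by 0.2 kcal/mol: within the allowance.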